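`[BH3-:4][NH3+:5].C[C:8](C)=[N:3]c1ccc(C#N)cc1>>[BH2:4][NH2:5].C[CH:8](C)[NH:3]c1ccc(C#N)cc1`

`[BH3-:4][NH3+:5].COC(=O)C[N:3]=[C:8](C)C>>[BH2:4][NH2:5].COC(=O)C[NH:3][CH:8](C)C`

The pair shown is made of two reactions of a single class: from left to right as drawn, a transfer of two hydrogens from an amine borane to an imine each time.

Both reactions start from the amine borane `[BH3-:4][NH3+:5]`, which carries H4 on B4 and H5 on N5, and both end in the boron-nitrogen molecule `[BH2:4][NH2:5]`, with two hydrogens left on B4 and two on N5. The second molecule on the left-hand side is an imine, with a double bond between C8 and N3 and two methyl groups on C8. In the 4-cyanophenyl member this imine is `C[C:8](C)=[N:3]c1ccc(C#N)cc1` and the right-hand amine is `C[CH:8](C)[NH:3]c1ccc(C#N)cc1`; in the (methoxycarbonyl)methyl member they are `COC(=O)C[N:3]=[C:8](C)C` and `COC(=O)C[NH:3][CH:8](C)C`. In both reactions the right-hand side has two new bonds, H5-N3 and H4-C8. H5-N5 and B4-H4 are lost, and C8-N3 drops to a single bond.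

One group differs between the members: the group on N3, itself an atom whose bonds change. In the 4-cyanophenyl member a carbon of the benzene ring is bonded directly to N3, and the cyano group stands on the ring carbon opposite it. In the (methoxycarbonyl)methyl member a methylene carbon is bonded directly to N3, and the ester group is attached to that methylene carbon. Each group has this place on N3 on both sides of its reaction.

Which member has the lower, that is the more negative, reaction energy is said only for differences above 1.0 kcal/mol; what is compared throughout is the reaction energy at B3LYP-D3(BJ)/def2-SVP in the gas phase; the same structures, optimised at B3LYP-D3(BJ)/def2-SVP, are used for both kinds of energy, and the harmonic frequencies come from that level; either member's reaction energy is a difference between the separate, relaxed molecules of the two sides: right-hand side less left-hand side; free energy is meant at 298.15 K, with each molecule as an ideal gas at 1 atm.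

In electronic energy, -30.5 kcal/mol is computed as the reaction energy of the 4-cyanophenyl member, -27.9 kcal/mol as that of the (methoxycarbonyl)methyl member; the two differ by 2.6 kcal/mol, with the 4-cyanophenyl member the lower.

In free energy the 4-cyanophenyl member shows a reaction energy of -27.4 kcal/mol, the (methoxycarbonyl)methyl member one of -25.6 kcal/mol: a difference of 1.8 kcal/mol, and the 4-cyanophenyl member lies lower.

The (methoxycarbonyl)methyl member's reaction energy less the 4-cyanophenyl member's equals the energy of an exchange on paper, in which the (methoxycarbonyl)methyl member's reaction runs forwards and the 4-cyanophenyl member's backwards.

The 4-cyanophenyl member's reaction energy shifts by +3.1 kcal/mol between electronic energy and free energy; the (methoxycarbonyl)methyl member's shifts by +2.3 kcal/mol; with its sign, the difference is +2.6 kcal/mol before and +1.8 kcal/mol after the change, 0.8 kcal/mol apart.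

In this class, where 151 pairs of 125 reactions are counted, by size, reaction energies shift by 2.0 kcal/mol in the median and differences change by 0.4 kcal/mol; eight in ten differences change by no more than 0.8 kcal/mol; ranking is possible in electronic energy for 95 pairs: in free energy the ranking comes out the same in 83, opposite in none, too close to call in 12; this pair was itself counted.

Given a further pair from this class, the difference in free energy can be put equal to the one in electronic energy, a rule that is off by 0.8 kcal/mol or less eight times out of ten; in 83 of the 95 ranked pairs the lower member stays the same; one reaction energy alone shifts by 2.0 kcal/mol in the median, at least double the 0.4 kcal/mol of a difference; whether the harmonic treatment is right in itself, these counts do not say.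

This pair: a change of 0.8 kcal/mol in the difference, within the 0.8 kcal/mol that covers eight pairs in ten; the ranking is the same both times: the 4-cyanophenyl member lies lower in electronic energy and in free energy.

How often such an estimate holds was counted on some computed cases of the class; for further cases it may hold less often.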